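`C[C@H]1[C@H]([N+](=O)[O-])[C@@H:8]2[C:7](=O)[O:9][C@H:6]1[CH:5]=[CH:4]2>>O=[C:7]=[O:9].C[C@H]1[C@H]([N+](=O)[O-])[CH:8]=[CH:4][CH:5]=[CH:6]1`

`C[C@H]1[C@H](C=O)[C@@H:8]2[C:7](=O)[O:9][C@H:6]1[CH:5]=[CH:4]2>>O=[C:7]=[O:9].C[C@H]1[C@H](C=O)[CH:8]=[CH:4][CH:5]=[CH:6]1`

As drawn, from left to right, either reaction is a retro-Diels-Alder loss of carbon dioxide from the bicyclic adduct of a 2-pyrone and an alkene.

Common to both reactions is a bicyclic lactone whose bridgehead carbons, C8 and C6, are linked by three bridges of two atoms each: the carbonyl carbon C7 with the ring oxygen O9, the alkene carbons C4 and C5, and two saturated carbons that carry no label. In the nitro member and the formyl member alike, C8-C7 breaks and C6-O9 breaks. C8-C4 rises to a double bond, C5-C6 rises to a double bond, C4-C5 drops to a single bond, and O9-C7 rises to a double bond. The saturated bridge carries the one difference between the molecules. Its carbon bonded to C6 bears a methyl group in both members. Its carbon bonded to C8 bears a nitro group, attached through nitrogen, in the nitro member and a formyl group, attached through carbon, in the formyl member. The changed group thus stands next to C8, an atom that loses a bond, and its own carbon is neither made nor broken at any bond. C7, O9 and the carbonyl oxygen depart as carbon dioxide. The six remaining ring carbons make up a cyclohexadiene, with the methyl group and the changed group on its two neighbouring saturated carbons.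

The geometries come from B3LYP-D3(BJ)/def2-SVP for both levels; all barriers here are electronic energies in the gas phase; which barrier is the lower is said only for gaps over 1.0 kcal/mol; a barrier means, for both members, the height above the reactant at its lowest located minimum.

At M06-2X/def2-TZVP the barrier is 39.7 kcal/mol for the nitro member and 38.5 kcal/mol for the formyl member; between the two lies a gap of 1.2 kcal/mol, the formyl member being the lower.

At ωB97M-V/def2-TZVP, the nitro member has a barrier of 39.1 kcal/mol and the formyl member one of 38.1 kcal/mol; at 1.0 kcal/mol apart the two are too close to call.

Between M06-2X/def2-TZVP and ωB97M-V/def2-TZVP the two barriers move by -0.6 kcal/mol (the nitro member) and -0.4 kcal/mol (the formyl member); the gap, the formyl member's barrier less the nitro member's, goes from -1.2 kcal/mol to -1.0 kcal/mol: a move of 0.2 kcal/mol.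

Over 115 counted pairs, made of 117 reactions of this class, a single barrier moves by a median of 0.5 kcal/mol, the gap of a pair by a median of 0.1 kcal/mol, signs left aside; eight of ten gaps stay within 0.2 kcal/mol; of the 29 pairs whose gap is called at M06-2X/def2-TZVP, the order at ωB97M-V/def2-TZVP is the same in 20, the reverse in none and too close to call in 9; this pair is among those counted.

If a further pair of this class is in question, the gap at ωB97M-V/def2-TZVP is usually found within 0.2 kcal/mol of the gap at M06-2X/def2-TZVP; against a gap's 0.1 kcal/mol, a barrier's own median move is 0.5 kcal/mol: twice as much or more; what is counted is what the change of level does to a pair's gap, not the error of either level.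

This pair's gap moves by 0.2 kcal/mol, within the allowance of 0.2 kcal/mol; the pair's order, called at M06-2X/def2-TZVP, comes too close to call at ωB97M-V/def2-TZVP.

How often such an estimate holds was counted on some computed cases of the class; for further cases it may hold less often.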